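Two bonds have to be made in `O=S(=O)(c1ccccc1)[C:6]([CH:7]=[CH2:3])=[CH2:1].FC[CH:2]=[O:9]>>O=S(=O)(c1ccccc1)[C:6]1=[CH:7][CH2:3][C@H:2](CF)[O:9][CH2:1]1`: C3-C2 and C1-O9. C3 and C1 are the two methylene ends of the carbon chain that carries the phenylsulfonyl group on C6, C2 is the aldehyde carbon bearing the fluoromethyl group, and O9 is its oxygen. In the product, C3-C7 drops to a single bond, C6-C1 drops to a single bond and C2-O9 drops to a single bond, while C7-C6 rises to a double bond. C6, C7, C3, C2, O9 and C1 then make up a six-membered ring as drawn, and the phenylsulfonyl group stays on C6. As drawn, from left to right, this step is a hetero-Diels-Alder reaction of a diene with a heterodienophile.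

At the saddle point the reacting atoms form a ring of six atoms, in the exo arrangement. This saddle point and the minima on both sides were optimised at B3LYP-D3(BJ)/def2-SVP, and each other level named below is a single point on those geometries. How high does the saddle point stand above the separated molecules? How much of that figure depends on the level at which the energy is taken, and what does the dispersion term do to it? What follows is electronic energy at B3LYP-D3(BJ)/def2-SVP in the gas phase, with each barrier counted from the separated molecules, wherever nothing else is named.

The shifts come ahead of the barriers, one level at a time, each counted from the level of the geometries. Going from B3LYP-D3(BJ)/def2-SVP to B3LYP/6-31G(d)//B3LYP-D3(BJ)/def2-SVP, in electronic energy in the gas phase, raises the barrier, counted from the separated molecules, by 6.4 kcal/mol. For the dispersion term on its own, at B3LYP-D3(BJ)/def2-SVP, in electronic energy, the D3(BJ) dispersion term lowers the barrier, counted from the separated molecules, by 7.8 kcal/mol. Two levels with another functional remain. Going from B3LYP-D3(BJ)/def2-SVP to PBE0-D3(BJ)/def2-SVP//B3LYP-D3(BJ)/def2-SVP, in electronic energy in the gas phase, lowers the barrier, counted from the separated molecules, by 1.7 kcal/mol. With the basis set changed as well, going from B3LYP-D3(BJ)/def2-SVP to PBE0-D3(BJ)/def2-TZVP//B3LYP-D3(BJ)/def2-SVP, in electronic energy in the gas phase, raises the barrier, counted from the separated molecules, by 1.3 kcal/mol.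

Now the barriers themselves, with the level of the geometries in front and the others in the same order. On the geometries optimised at B3LYP-D3(BJ)/def2-SVP, the saddle point's and those of the minima on both sides, the barrier in electronic energy above the separated molecules in the gas phase comes to 13.7 kcal/mol at B3LYP-D3(BJ)/def2-SVP, 20.1 kcal/mol at B3LYP/6-31G(d), 21.5 kcal/mol at B3LYP/def2-SVP, 12.0 kcal/mol at PBE0-D3(BJ)/def2-SVP and 15.0 kcal/mol at PBE0-D3(BJ)/def2-TZVP.

The other end of the path raises the same question: where does the product `O=S(=O)(C1=CC[C@H](CF)OC1)c1ccccc1` stand against the two starting molecules? The calculation gives a -33.4 kcal/mol reaction energy at B3LYP-D3(BJ)/def2-SVP in the gas phase, in electronic energy, between the separate, relaxed molecules of the two sides. The single points on the minima yield a -28.9 kcal/mol reaction energy at B3LYP/6-31G(d)//B3LYP-D3(BJ)/def2-SVP in the gas phase, in electronic energy, between the separate, relaxed molecules of the two sides and a -28.8 kcal/mol reaction energy at B3LYP/def2-SVP//B3LYP-D3(BJ)/def2-SVP in the gas phase, in electronic energy, between the separate, relaxed molecules of the two sides. The remaining pair of single points comes out as a -42.3 kcal/mol reaction energy at PBE0-D3(BJ)/def2-SVP//B3LYP-D3(BJ)/def2-SVP in the gas phase, in electronic energy, between the separate, relaxed molecules of the two sides and a -37.1 kcal/mol reaction energy at PBE0-D3(BJ)/def2-TZVP//B3LYP-D3(BJ)/def2-SVP in the gas phase, in electronic energy, between the separate, relaxed molecules of the two sides.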